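Question: how does `CC(C)(C)OO` split into `CC(C)=[O+][O-]` and `C`, where on the path does the saddle point lie, and how high is the barrier?

Start with the drawn structures, `C[C:3](C)([O:1][OH:8])[CH3:9]>>C[C:3](C)=[O+:1][O-:8].[CH4:9]`. C3 is a quaternary carbon. It carries three methyl groups, one of them C9, and the oxygen O1. O1 is joined to O8, and O8 bears the hydrogen H8. In the products C9 has left with the former H8 as methane, and what remains on C3 are two methyl groups and the two oxygens, drawn with a positive formal charge on O1 and a negative one on O8. The list of changes is short. C9-H8 forms. O8-H8 breaks. C3-C9 breaks. C3-O1 rises to a double bond.

What would one expect from the structures alone? The forecaster reasoned that the hydrogen shift and the carbon-carbon cleavage should be coupled, since a free methyl ion of either sign would cost too much. It therefore expected no intermediate and a path in a single stage. The forecaster judged the products to be costly compared with the reactant, and it inferred that the transition state would be late. The forecaster argued that C3-C9 would have to stretch before H8 could reach C9, so it expected the carbon-carbon cleavage to change before the oxygen-hydrogen bond. The forecaster thought that these costs should make the barrier a tall one.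

Now follow the path from the reactant end. Two conventions are needed: what follows is electronic energy at B3LYP-D3(BJ)/def2-SVP in the gas phase wherever nothing else is named, with each barrier counted from the minimum at the reactant end of the path, and by bond order is meant the Wiberg bond order in the IAO basis.

Look at the three bonds around the departing methyl group near the start of the stretch. In the calculation, 4% into the stretch of the path in which the bonds change, the electronic energy at B3LYP-D3(BJ)/def2-SVP in the gas phase stands at 23.4 kcal/mol above the minimum at the reactant end of the path; C9-H8 is 1.93 Å long (bond order 0.04), O8-H8 is 0.97 Å long (0.82), C3-C9 is 1.83 Å long (0.90).

Where is the top of the path? The calculation finds that the transition state lies at 55% of the stretch of the path in which the bonds change. The hydrogen is held between its two partners there: at the transition state, O8-H8 and C9-H8 are about equally far along. On the place of the saddle point, the blind forecast that the transition state would be late does not hold: judged by how far the bond changes have come, the transition state is central.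

How high is that top? The climb comes out as a barrier of 64.5 kcal/mol in electronic energy above the minimum at the reactant end of the path at B3LYP-D3(BJ)/def2-SVP in the gas phase. A single-point energy on the same geometry yields a barrier of 69.6 kcal/mol in electronic energy above the minimum at the reactant end of the path at ωB97M-V/def2-TZVP//B3LYP-D3(BJ)/def2-SVP in the gas phase. The blind forecast of 68.0 kcal/mol for the barrier in electronic energy above the minimum at the reactant end of the path at B3LYP-D3(BJ)/def2-SVP in the gas phase was 3.5 kcal/mol too high.

Next, look beyond the top, at the methyl carbon, its new hydrogen and the carbon it came from. On the product side, 74% into the stretch of the path in which the bonds change, the electronic energy at B3LYP-D3(BJ)/def2-SVP in the gas phase stands at 55.0 kcal/mol above the minimum at the reactant end of the path; C9-H8 is 1.13 Å long (bond order 0.80), O8-H8 is 1.60 Å long (0.14), C3-C9 is 2.42 Å long (0.10).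

What remains is how the three changes are spread over the path. For the carbon-carbon bond, C3-C9 is half changed at 50% of the stretch of the path in which the bonds change. For the two bonds to hydrogen, O8-H8 is half changed at 54% of that stretch, and C9-H8 is half changed at 55% of that stretch. As to the number of stages, the blind forecast that the path would run in one stage holds: along the path the bonds change in one stage. Now the sequence. The forecast that C3-C9 would change before O8-H8 along the path stays open: the calculation does not settle it.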